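`C[C:8]1(C)[CH:1]=[CH:3][CH:6]=[C:2](c2ccc(Cl)cc2)[S:7]1`

Two methyl groups on C8 and a para-chlorophenyl ring on C2: those are the groups on the two carbons flanking sulfur in `C[C:8]1(C)[CH:1]=[CH:3][CH:6]=[C:2](c2ccc(Cl)cc2)[S:7]1>>C[C:8](C)=[CH:1]/[CH:3]=[CH:6]\[C:2](c1ccc(Cl)cc1)=[S:7]`. Neither carbon bears a hydrogen. C8 is the saturated ring carbon and C2 is an alkene carbon, while C1, C3 and C6 carry one hydrogen each.

The reactant is a neutral six-membered ring of one sulfur and five carbons. Its two carbon-carbon double bonds are C1-C3 and C6-C2, linked through the single bond C3-C6, and C1 connects this stretch to C8.

Note to self: this is a one-molecule-in, one-molecule-out step, and the only sigma-type cut is at sulfur. S7-C8 breaks, and the ring opens into a chain. Along that chain the double bonds shift by one position. C8-C1 rises to a double bond, C3-C6 rises to a double bond, and S7-C2 rises to a double bond, while C1-C3 and C6-C2 each drop to a single bond.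

The product is an open-chain thioketone. S7 is now a terminal sulfur double-bonded to C2, C8 is an alkene carbon at the far end of the chain, and the new middle double bond C3-C6 is drawn cis.

We have computed 37 reactions of this reaction's class ourselves and counted them into a card (a summary in numbers, counted over reactions of one class); as drawn, each of them is a six-electron ring opening of a 2H-thiopyran, in which the bond from sulfur to the saturated ring carbon breaks, to an open-chain thiocarbonyl compound with a cis middle double bond; they all start from 2,2-dimethyl-2H-thiopyran, a 2,2-dimethyl-2H-thiopyran with one further group at position 3, 4, 5 or 6, or a 2H-thiopyran whose only group stands at position 6. The setting: electronic energy, ωB97M-V/def2-TZVP//B3LYP-D3(BJ)/def2-SVP, the gas phase; a barrier is measured from the minimum at the reactant end of the path. From 30.2 kcal/mol to 32.4 kcal/mol run the middle eight tenths of the card's barriers; the median of all is 31.6 kcal/mol. The card's test on itself: each member is left out in turn and given the median of the others; the mean absolute error is 1.2 kcal/mol, and 89% of the estimates lie within two kcal/mol. Without this reaction in the count the card's median, its estimate, is 31.5 kcal/mol. For this reaction the calculation gives a barrier of 32.4 kcal/mol. Of the card's barriers eight in ten fill a range, and this one lies at its upper edge, within 0.1 kcal/mol of that end. At 0.9 kcal/mol too low, the estimate's miss is smaller than the card's mean error of 1.2 kcal/mol. At the saddle point, the card has S7-C8 between 2.61 Å and 2.70 Å in eight of ten reactions and estimates 2.65 Å; calculated: 2.65 Å.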